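`C[N+:1]([C-:9](c1ccc(Br)cc1)[CH:2]=[CH2:6])=[CH2:4]>>C[N:1]1[C:9](c2ccc(Br)cc2)=[CH:2][CH2:6][CH2:4]1`

`C[N+:1]([C-:9](c1ccccc1F)[CH:2]=[CH2:6])=[CH2:4]>>C[N:1]1[C:9](c2ccccc2F)=[CH:2][CH2:6][CH2:4]1`

Taken from left to right as drawn, the one reaction is a 1,5-electrocyclisation of a C-vinyl azomethine ylide and so is the other.

The two structures differ at one place: the aryl group on C9 is a 4-bromophenyl group in the 4-bromophenyl member and a 2-fluorophenyl group in the 2-fluorophenyl member. The bromine stands on the ring carbon opposite the one bonded to C9, and the fluorine on a ring carbon adjacent to that one. On the left-hand side of each reaction stands an open-chain ylide: N1 carries a positive formal charge and is doubly bonded to the methylene carbon C4, while C9 carries a negative formal charge and is joined to N1 and to the vinyl unit of C2 and C6. On the right-hand side stands a neutral five-membered ring of N1, C9, C2, C6 and C4. In both members C4-C6 is the new bond, and it closes this ring. N1-C4 drops to a single bond, C2-C6 drops to a single bond, and C9-C2 rises to a double bond. The formal charges on N1 and C9 are gone. On both sides the changed group sits directly on C9, one end of C9-C2.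

Structures are not part of the comparison: reactants and products are the gas-phase ones in both media; neither the kind of energy nor the level changes: each number is an electronic reaction energy at B3LYP-D3(BJ)/def2-SVP; two reaction energies within 1.0 kcal/mol of each other are too close to call; otherwise the more negative one is named as the lower; one definition serves both members: right-hand side less left-hand side, taken between the reactant and the product, each at its lowest located minimum.

Taken in the gas phase, the reaction energy is -38.4 kcal/mol in the 4-bromophenyl member's case and -36.6 kcal/mol in the 2-fluorophenyl member's; the two differ by 1.8 kcal/mol, with the 4-bromophenyl member the lower.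

In a conductor-like polarizable continuum model of acetonitrile the 4-bromophenyl member shows a reaction energy of -36.8 kcal/mol, the 2-fluorophenyl member one of -35.7 kcal/mol, so that the 4-bromophenyl member lies 1.1 kcal/mol lower.

The difference, the 2-fluorophenyl member's reaction energy less the 4-bromophenyl member's, is itself a reaction energy: that of a formal exchange, the 2-fluorophenyl member's reaction run forwards and the 4-bromophenyl member's run backwards.

As the medium changes, the 4-bromophenyl member's reaction energy shifts by +1.6 kcal/mol, the 2-fluorophenyl member's by +0.9 kcal/mol; with its sign, the difference is +1.8 kcal/mol before and +1.1 kcal/mol after the change, 0.7 kcal/mol apart.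

In this class, where 122 pairs of 78 reactions are counted, a reaction energy shifts by 1.8 kcal/mol in the median, a difference by 0.7 kcal/mol (sizes only); eight in ten differences change by 1.5 kcal/mol at most; ranking is possible in the gas phase for 107 pairs: in the conductor-like model of acetonitrile the ranking comes out the same in 93, opposite in 1, too close to call in 13; this pair was itself counted.

If a further pair from the class is to be judged, estimate the difference in the conductor-like model of acetonitrile by the one in the gas phase; eight times out of ten the two lie within 1.5 kcal/mol; in 93 of the 107 ranked pairs the lower member stays the same; one reaction energy alone shifts by 1.8 kcal/mol in the median, at least double the 0.7 kcal/mol of a difference; whether the continuum model is right in itself, these counts do not say.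

Held against that rule, this pair's difference changes by 0.7 kcal/mol, within the rule's 1.5 kcal/mol; in the gas phase as in the conductor-like model of acetonitrile, the lower reaction energy belongs to the 4-bromophenyl member.

How often such an estimate holds was counted on some computed cases of the class; for further cases it may hold less often.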